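`COC(=O)[C:5](S(C)(=O)=O)=[N+:6]=[N-:9].FC(F)[C:2]#[CH:1]`

The bonds to be made and broken are read from the labelled atoms C5, N6, N9, C1 and C2 in `COC(=O)[C:5](S(C)(=O)=O)=[N+:6]=[N-:9].FC(F)[C:2]#[CH:1]>>COC(=O)[C@:5]1(S(C)(=O)=O)[N:6]=[N:9][C:2](C(F)F)=[CH:1]1`. The step drawn here, read from left to right, is a 1,3-dipolar cycloaddition of a diazo compound to an alkyne. Two bonds form, C5-C1 and N9-C2, and no bond breaks outright: every atom of both reactants is present in the product. C1-C2 is a triple bond in the reactant and a double bond in the product. The diazo compound `COC(=O)[C:5](=[N+:6]=[N-:9])S(C)(=O)=O` holds a chain of three atoms, C5, N6 and N9, drawn with a double bond from C5 to N6 and another from N6 to N9. N6 carries a formal positive charge and N9 a formal negative charge. C5 bears no hydrogen: its two substituents are a methyl ester group, bound through the carbonyl carbon, and a methylsulfonyl group, bound through sulfur. N9 stands at the end of the chain and bears no substituent. The alkyne `[CH:1]#[C:2]C(F)F` has a terminal carbon, C1, which bears one hydrogen, and an inner carbon, C2, which bears a difluoromethyl group. The pairing as drawn joins C5, the carbon with the ester and sulfonyl groups, to C1, the carbon with the hydrogen, and joins N9 to C2, the carbon with the difluoromethyl group. The product holds a new five-membered ring of three carbons and two nitrogens, and it has no formal charges. C5 now bears four single bonds: to the ester group, the sulfonyl group, C1 and N6. Counted from the separated molecules: electronic energies, gas phase, geometries from B3LYP-D3(BJ)/def2-SVP throughout. From M06-2X/def2-TZVP to ωB97M-V/def2-TZVP this step's barrier goes from 21.1 kcal/mol to 19.1 kcal/mol: by -2.0 kcal/mol. The class's own record, 226 steps computed alike: a median move of -1.9 kcal/mol, eight of ten from -2.4 kcal/mol to -1.4 kcal/mol: this step lies inside that span. The barrier at M06-2X/def2-TZVP with the class's median added came within 0.5 kcal/mol of the barrier at ωB97M-V/def2-TZVP in eight of ten or more of these steps: allow for as much on a next step of the class. Held against this step: the sum, 19.2 kcal/mol, lies 0.1 kcal/mol from the barrier at ωB97M-V/def2-TZVP, 19.1 kcal/mol: inside the allowance.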